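`C[S:6]C(F)(F)F.C1CC1[C:4](=[O:3])[O:2][OH:9]`

The bonds to be made are S6-O9 and H9-O3, and the bonds to be broken are O9-H9 and O9-O2, in the reaction `C[S:6]C(F)(F)F.C1CC1[C:4](=[O:3])[O:2][OH:9]>>C[S@@:6](C(F)(F)F)=[O:9].C1CC1[C:4]([OH:3])=[O:2]`. The step drawn here, read from left to right, is an oxidation of a sulfide or thiophene at sulfur by a peracid. On the left stand two neutral molecules. The sulfide `C[S:6]C(F)(F)F` carries two groups on S6, a methyl group and a trifluoromethyl group. The three fluorine atoms are all bonded to the one carbon attached to S6. The peracid `[O:3]=[C:4]([O:2][OH:9])C1CC1` is built around C4, which bears a cyclopropyl group, a double bond to O3 and a single bond to O2. A chain runs on from there: O2 is bonded to O9, and O9 carries H9, so the peroxide link O9-O2 lies between the carbonyl carbon and the terminal hydroxyl group. The cyclopropyl group is a three-membered carbon ring attached to C4 through one ring carbon, and none of its bonds changes. O9 loses both of its bonds, O9-O2 and O9-H9, and gains one new bond, S6-O9. H9 passes from O9 to O3, where the new bond H9-O3 forms. Within the acid group, O2-C4 rises to a double bond and C4-O3 drops to a single bond. All of these changes belong to the same step. The products are the sulfoxide `C[S@:6](=[O:9])C(F)(F)F`, drawn with a defined configuration at S6, which now bears O9 beside its methyl and trifluoromethyl groups, and the carboxylic acid `[O:2]=[C:4]([OH:3])C1CC1`, in which the former H9 is bonded to O3 and O2 is the carbonyl oxygen. On geometries from B3LYP-D3(BJ)/def2-SVP throughout: electronic energies in the gas phase, with barriers from the separated molecules. At B3LYP-D3(BJ)/def2-SVP this step's barrier is 13.1 kcal/mol, at ωB97M-V/def2-TZVP 23.1 kcal/mol: a move by +10.0 kcal/mol. Eight of ten of the 56 steps of its class computed alike show a move between +9.7 kcal/mol and +12.2 kcal/mol, with a median of +10.6 kcal/mol: this step lies inside that span. For a next step of this class computed alike: add the class's median to the barrier at B3LYP-D3(BJ)/def2-SVP and allow for 1.6 kcal/mol: so near the sum came to the barrier at ωB97M-V/def2-TZVP in eight of ten or more of these steps. For this step the sum is 23.7 kcal/mol and the barrier at ωB97M-V/def2-TZVP 23.1 kcal/mol: 0.6 kcal/mol apart, within the allowance.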